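Let us put the step on the board and look at it for a while: `COC(OC)[C:6]1=[CH:8][CH:2]=[CH:1][S:7][C:4]1(C)C>>COC(OC)[C:6](/[CH:8]=[CH:2]\[CH:1]=[S:7])=[C:4](C)C`. The forecaster reasoned that the two conjugated double bonds of the ring would reorganise as the ring opened. As drawn, from left to right, this step is a six-electron ring opening of a 2H-thiopyran, in which the bond from sulfur to the saturated ring carbon breaks, to an open-chain thiocarbonyl compound with a cis middle double bond.

Let us read the drawing with care. The ring has six atoms: S7, C1, C2, C8, C6 and C4. C4 is saturated and bears two methyl groups, and the dimethoxymethyl group stands on C6. S7-C4 breaks. S7-C1 rises to a double bond, C4-C6 rises to a double bond and C8-C2 rises to a double bond, while C6-C8 and C2-C1 each drop to a single bond.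

We stay with the forecaster a little longer. The forecaster reasoned that the two methyl groups on C4 would support the new double bond and favour the opening. It argued that the thiocarbonyl end would bring a weak pi bond in exchange for the alkene pi bond consumed. The forecaster concluded that the step would be uphill or near thermoneutral, and that this would push the transition state toward the product side. It reasoned that the same penalty would raise the barrier. The forecaster pictured the sulfur-carbon single bond as long and soft. That bond would have to stretch beyond its resting length before the pi system could take over. The forecaster expected the stretching to run on before the saddle point because the step would be uphill. The forecaster guessed one figure for the S7-C4 separation at the transition state and one for the barrier. The forecaster expected a late transition state with the thiocarbonyl group and the new alkene substantially formed.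

Now the calculation, and the bond that breaks. The optimised structures have an S7-C4 distance of 1.87 Å at the reactant end of the path and an S7-C4 distance of 2.70 Å at the transition state. The forecast of 2.45 Å for S7-C4 was 0.25 Å too short.

The path runs in one stage. The charges are IAO charges and the bond orders are of Wiberg's kind, in the IAO basis, at B3LYP-D3(BJ)/def2-SVP. We begin with the two atoms of the breaking bond. Sulfur shows a charge of 0.16 e on S7 at the reactant end of the path and a charge of -0.08 e on S7 at the transition state. Its partner shows a charge of -0.01 e on C4 at the reactant end of the path and a charge of 0.13 e on C4 at the transition state.

How far has each bond come at the saddle point? The saddle point shows an S7-C4 bond order of 0.24, and S7-C4 stands at 77% of its change in bond order. Along the chain we find an S7-C1 bond order of 1.58, a C4-C6 bond order of 1.46 and a C8-C2 bond order of 1.47. The two bonds drawn double in the ring show a C6-C8 bond order of 1.31 and a C2-C1 bond order of 1.35. The blind forecast that the transition state would be late holds: this is a late transition state.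

Now the energies. Barriers are counted from the minimum at the reactant end of the path; unless something else is named they are given in electronic energy, in the gas phase, at ωB97M-V/def2-TZVP//B3LYP-D3(BJ)/def2-SVP. We write down a reaction energy of 26.4 kcal/mol in electronic energy between the minima at the two ends of the path at ωB97M-V/def2-TZVP//B3LYP-D3(BJ)/def2-SVP in the gas phase.

What does a surrounding medium do? Going from the gas phase to the SMD (solvation model based on density) continuum model of toluene at B3LYP-D3(BJ)/def2-SVP, in electronic energy, moves the barrier, counted from the reactant at its lowest located minimum, by 0.3 kcal/mol, which counts as about the same. Going from the gas phase to the SMD (solvation model based on density) continuum model of acetonitrile at B3LYP-D3(BJ)/def2-SVP, in electronic energy, moves the barrier, counted from the reactant at its lowest located minimum, by 0.5 kcal/mol, which counts as about the same.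

Last comes the height of the saddle point across the methods on the board. The barrier in electronic energy above the minimum at the reactant end of the path in the gas phase, always with the saddle point and the minima on both sides as optimised at B3LYP-D3(BJ)/def2-SVP, comes to 24.2 kcal/mol at B3LYP-D3(BJ)/def2-SVP, 30.4 kcal/mol at M06-2X/6-311+G(d,p), 30.6 kcal/mol at M06-2X/6-31G(d), 28.6 kcal/mol at PBE0-D3(BJ)/def2-SVP and 32.4 kcal/mol at ωB97M-V/def2-TZVP. The blind forecast of 27.0 kcal/mol for the barrier in electronic energy above the minimum at the reactant end of the path at ωB97M-V/def2-TZVP//B3LYP-D3(BJ)/def2-SVP in the gas phase was 5.4 kcal/mol too low.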